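Which bonds change in `CC(C)C[N:2]([CH:4]=[O:7])[Si:9](C)(C)C>>CC(C)C/[N:2]=[CH:4]/[O:7][Si:9](C)(C)C`, and how high is the barrier of this step?

Si9-O7 has to be made and Si9-N2 has to be broken. The step drawn here, read from left to right, is a 1,3-shift of a silyl group from nitrogen to oxygen. Let us take the left-hand structure slowly, atom by atom. The reactant, `CC(C)C[N:2]([CH:4]=[O:7])[Si:9](C)(C)C`, is a neutral formamide whose nitrogen carries no hydrogen. N2 bears three groups: an isobutyl group, joined through its methylene carbon; the formyl carbon C4; and the trimethylsilyl group, joined through Si9. C4 bears one hydrogen, has a single bond to N2 and a double bond to O7. O7 has no other bonding partner. Si9 bears three methyl groups, and its fourth bond runs to N2. N2 and O7 are both bonded to C4, and that one carbon is all that stands between them. The silicon therefore has to exchange one neighbour of that carbon for the other.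

Two further bonds are involved in the same step, both in the chain of N2, C4 and O7. N2-C4 rises to a double bond. C4-O7 drops to a single bond. The hydrogen on C4, the isobutyl group on N2 and the three methyl groups on Si9 stay attached where they were drawn.

What is new in the product, `CC(C)C/[N:2]=[CH:4]/[O:7][Si:9](C)(C)C`, is a carbon-nitrogen double bond and a silicon-oxygen single bond, with O7 now bearing the trimethylsilyl group.

Both barriers are electronic energies in the gas phase, counted from the reactant at its lowest located minimum, on geometries from B3LYP-D3(BJ)/def2-SVP. The barrier of this step: 20.1 kcal/mol at B3LYP/def2-SVP; 22.0 kcal/mol at B3LYP-D3(BJ)/def2-SVP; the move, +1.9 kcal/mol. In its class, 137 steps computed alike, the same change comes to +1.0 kcal/mol in the median and to between +0.6 kcal/mol and +1.5 kcal/mol in eight of ten: this step lies over the upper end of that span. In eight of ten or more of these steps the class's median, added to the barrier at B3LYP/def2-SVP, gave the barrier at B3LYP-D3(BJ)/def2-SVP to within 0.5 kcal/mol: on a next step of the class computed alike allow for that much. For this step the sum did not come within the allowance: 21.1 kcal/mol, 0.9 kcal/mol from its barrier at B3LYP-D3(BJ)/def2-SVP; with nothing added the two barriers lie 1.9 kcal/mol apart; this step is itself among the 137 steps counted.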